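`CC/[C:1](=[N:3]\C)[O:2][c:8]1ccccc1>>CC[C:1]([N:3](C)[c:8]1ccccc1)=[O:2]`

`C/[N:3]=[C:1](\c1ccccn1)[O:2][c:8]1ccccc1>>C[N:3]([C:1](c1ccccn1)=[O:2])[c:8]1ccccc1`

As drawn, from left to right, either reaction is a Chapman rearrangement.

The ethyl member and the 2-pyridyl member share one core. N3 carries a methyl group and stands double-bonded to C1, C1 is single-bonded to O2, and O2 carries a phenyl ring through the ring carbon C8. Each starting molecule is therefore an imidate with a phenyl ring on its oxygen. The bond changes are alike in both reactions. The phenyl ring passes from oxygen to nitrogen: C8-N3 forms and C8-O2 breaks. In the same step, O2-C1 rises to a double bond and C1-N3 drops to a single bond.

The one group that differs stands on C1. The ethyl member has an ethyl group there, joined through its methylene carbon. The 2-pyridyl member has a pyridine ring there, joined through the ring carbon next to the ring nitrogen. C1 neither gains nor loses a bond as drawn, but it stands next to N3, which gains one, and next to O2, which loses one. The varied group is thus attached directly to the carbon between those two atoms.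

Both products are amides, with C1 as the carbonyl carbon and O2 as its oxygen. N3 now carries the methyl group and the phenyl ring. The ethyl member ends with an ethyl group on that carbonyl carbon, the 2-pyridyl member with a 2-pyridyl group.

Both media use one set of geometries, optimised in the gas phase; a barrier means, for both members, the height above the reactant at its lowest located minimum; no lower barrier is named where the two lie within 1.0 kcal/mol; all barriers here are electronic energies from one level, B3LYP-D3(BJ)/def2-SVP.

In the gas phase the calculation gives 40.5 kcal/mol for the ethyl member and 39.1 kcal/mol for the 2-pyridyl member; between the two lies a gap of 1.4 kcal/mol, the 2-pyridyl member being the lower.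

In a conductor-like polarizable continuum model of toluene the barrier is 39.3 kcal/mol for the ethyl member and 38.3 kcal/mol for the 2-pyridyl member; with 1.0 kcal/mol between the two, the barriers are too close to call.

Going from the gas phase to the conductor-like model of toluene, the barrier of the ethyl member moves by -1.2 kcal/mol, that of the 2-pyridyl member by -0.8 kcal/mol; taken as the 2-pyridyl member's barrier less the ethyl member's, the gap is -1.4 kcal/mol in the gas phase and -1.0 kcal/mol in the conductor-like model of toluene, a move of 0.4 kcal/mol.

For the 178 pairs counted in this class, which 132 reactions make up, 1.1 kcal/mol is the median size of a barrier's move and 0.4 kcal/mol that of a gap's; eight of ten gaps move by 0.8 kcal/mol or less; counted over the 99 pairs whose gap is called in the gas phase: the same order in the conductor-like model of toluene in 85, the other order in none, too close to call in 14; the count takes in this pair too.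

If a further pair of this class is in question, the estimate of the gap in the conductor-like model of toluene is the gap in the gas phase, to within 0.8 kcal/mol in eight cases of ten; the barriers themselves move at least twice as far: 1.1 kcal/mol in the median against 0.4 kcal/mol; how true the continuum model is lies outside these numbers.

For this pair the gap's move is 0.4 kcal/mol: within the 0.8 kcal/mol that covers eight cases of ten; the 2-pyridyl member has the lower barrier in the gas phase; in the conductor-like model of toluene the two are too close to call.

How often such an estimate holds was counted on some computed cases of the class; for further cases it may hold less often.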